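In the step drawn as `COc1ccc([C:9]([O:6][CH2:2][CH:5]=[CH2:4])=[CH2:3])cc1>>COc1ccc([C:9](=[O:6])[CH2:3][CH2:4][CH:5]=[CH2:2])cc1`, C9 bears an aryl ring with a methoxy group in the para position, and it is also bonded to O6 and to the methylene end C3. O6 carries an allyl group, running from the methylene C2 through the methine C5 to the terminal methylene C4, and this allyl group has no further substituent.

As drawn, from left to right, this step is a Claisen-type [3,3]-sigmatropic rearrangement of an allyl vinyl or allyl aryl ether, sulfide or amine.

Reading the two sides against each other, C3-C4 forms and O6-C2 breaks. C9-O6 rises to a double bond and C3-C9 drops to a single bond, while C2-C5 rises to a double bond and C5-C4 drops to a single bond. At the transition state the reacting atoms form a ring of six atoms in a chair.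

From these structures the forecaster reasoned that C9 would develop partial positive character. It reasoned that the aryl ring with its methoxy group would stabilise that charge and trim the barrier of a bare allyl vinyl ether. It expected some of that gain to be offset by lost conjugation between the ring and the enol double bond. For the overall energy, the forecaster thought that the strong carbonyl pi bond would make the step strongly exothermic. It expected the ring to stay conjugated, now with the ketone carbonyl.

A barrier is a definite quantity only once its terms are fixed. Unless something else is named, barriers are counted from the reactant at its lowest located minimum and given in electronic energy, in the gas phase, at ωB97M-V/def2-TZVP//B3LYP-D3(BJ)/def2-SVP. For the climb to the saddle point, the calculation finds a barrier that comes to 28.8 kcal/mol above the reactant at its lowest located minimum, in electronic energy at ωB97M-V/def2-TZVP//B3LYP-D3(BJ)/def2-SVP in the gas phase. The blind forecast of 26.0 kcal/mol for the barrier in electronic energy above the reactant at its lowest located minimum at ωB97M-V/def2-TZVP//B3LYP-D3(BJ)/def2-SVP in the gas phase lies 2.8 kcal/mol under the calculated value.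

The same saddle point can be counted from a second starting point. With that start the calculation arrives at a barrier that comes to 26.7 kcal/mol above the minimum at the reactant end of the path, in electronic energy at ωB97M-V/def2-TZVP//B3LYP-D3(BJ)/def2-SVP in the gas phase.

The method applied to the structures is the next thing to vary, and the structures themselves stay fixed. One set of structures, the saddle point and the minima on both sides as optimised at B3LYP-D3(BJ)/def2-SVP, gives a barrier in electronic energy above the reactant at its lowest located minimum in the gas phase of 23.8 kcal/mol at B3LYP-D3(BJ)/def2-SVP, 21.7 kcal/mol at B3LYP-D3(BJ)/6-31G(d), 28.1 kcal/mol at ωB97X-D/6-311+G(d,p), 29.7 kcal/mol at ωB97X-D/def2-SVP and 28.8 kcal/mol at ωB97M-V/def2-TZVP. Each of these can also be read as a shift. For the first comparison, in electronic energy in the gas phase, the change from B3LYP-D3(BJ)/def2-SVP to B3LYP-D3(BJ)/6-31G(d)//B3LYP-D3(BJ)/def2-SVP lowers the barrier, counted from the reactant at its lowest located minimum, by 2.1 kcal/mol. The second runs the other way: in electronic energy in the gas phase, the change from B3LYP-D3(BJ)/def2-SVP to ωB97X-D/6-311+G(d,p)//B3LYP-D3(BJ)/def2-SVP raises the barrier, counted from the reactant at its lowest located minimum, by 4.3 kcal/mol. In the third, in electronic energy in the gas phase, the change from B3LYP-D3(BJ)/def2-SVP to ωB97X-D/def2-SVP//B3LYP-D3(BJ)/def2-SVP raises the barrier, counted from the reactant at its lowest located minimum, by 5.9 kcal/mol.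

The step leads to the ketone `C=CCCC(=O)c1ccc(OC)cc1`. The calculation gives a reaction energy that comes to -22.4 kcal/mol between the reactant and the product, each at its lowest located minimum, in electronic energy at ωB97M-V/def2-TZVP//B3LYP-D3(BJ)/def2-SVP in the gas phase. The path has a reaction energy that comes to -23.5 kcal/mol between the minima at the two ends of the path, in electronic energy at ωB97M-V/def2-TZVP//B3LYP-D3(BJ)/def2-SVP in the gas phase. The step also comes with a reaction energy that comes to -23.6 kcal/mol between the minima at the two ends of the path, in electronic energy at B3LYP-D3(BJ)/def2-SVP in the gas phase. The blind forecast of -20.0 kcal/mol for the reaction energy in electronic energy between the reactant and the product, each at its lowest located minimum at ωB97M-V/def2-TZVP//B3LYP-D3(BJ)/def2-SVP in the gas phase lies 2.4 kcal/mol over the calculated value.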